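Two new bonds have to be made in `CC[C:3](C)=[N+:8]=[N-:1].O=C(C(F)(F)F)[CH:9]=[CH2:5]>>CC[C@:3]1(C)[N:8]=[N:1][C@H:9](C(=O)C(F)(F)F)[CH2:5]1`: C3-C5 and N1-C9. As drawn, from left to right, this step is a 1,3-dipolar cycloaddition of a diazo compound to an alkene. The left-hand molecule, `CC[C:3](C)=[N+:8]=[N-:1]`, is the diazo compound. Its carbon C3 carries a methyl group and an ethyl group, has no hydrogen, and is double-bonded to N8. N8 bears the formal positive charge and is double-bonded to the terminal nitrogen N1, which bears the formal negative charge. The right-hand molecule, `[CH2:5]=[CH:9]C(=O)C(F)(F)F`, is the alkene. Its C5 is a methylene end with two hydrogens. Its C9 carries one hydrogen and a carbonyl group, and the carbonyl carbon carries a trifluoromethyl group. The carbonyl group and the trifluoromethyl group take no part in the bond changes as drawn. C3, the carbon of the diazo unit, joins the methylene end C5, and the terminal nitrogen N1 joins C9, the alkene carbon that holds the carbonyl group. C5-C9 drops to a single bond, and C3-N8 drops to a single bond as well. The product, `CC[C@@:3]1(C)[CH2:5][C@@H:9](C(=O)C(F)(F)F)[N:1]=[N:8]1`, is a ring of C3, N8, N1, C9 and C5, closed by the two new bonds. N8-N1 is drawn as a double bond on both sides of the arrow, and the formal charges are gone. C3 now bears the methyl group, the ethyl group, N8 and C5. C9 bears its hydrogen, the carbonyl group, N1 and C5. Both C3 and C9 are drawn as stereocentres. Counted from the complex of the two partners: electronic energies, gas phase, geometries from B3LYP-D3(BJ)/def2-SVP throughout. The two molecules first bind to a complex that lies 9.8 kcal/mol below them at B3LYP-D3(BJ)/def2-SVP; the saddle point lies above that complex and 5.3 kcal/mol below the separated molecules: hence the barriers here count from the complex. The depth of the complex is no sharp number here: in a double-zeta basis close partners borrow each other's basis functions, and that lowers both the complex and the transition state by a few kcal/mol against the separated molecules. 4.5 kcal/mol at B3LYP-D3(BJ)/def2-SVP, 5.3 kcal/mol at ωB97M-V/def2-TZVP: this step's barrier moves by +0.8 kcal/mol between the two. Of its class 674 steps are computed alike: for them that move has a median of +2.0 kcal/mol, and eight of ten lie between +1.0 kcal/mol and +3.0 kcal/mol: this step lies under the lower end of that span. The barrier at B3LYP-D3(BJ)/def2-SVP with the class's median added came within 1.0 kcal/mol of the barrier at ωB97M-V/def2-TZVP in eight of ten or more of these steps: allow for as much on a next step of the class. For this step the sum is 6.5 kcal/mol and the barrier at ωB97M-V/def2-TZVP 5.3 kcal/mol: 1.2 kcal/mol apart, outside the allowance; without the median added the miss is 0.8 kcal/mol; this step is itself among the 674 steps counted.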